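`C[C:6]1(C)[CH:7]=[CH:2][CH:5]=[CH:8][S:3]1>>C[C:6](C)=[CH:7]/[CH:2]=[CH:5]\[CH:8]=[S:3]`

`CCO[C:7]1=[CH:2][CH:5]=[CH:8][S:3][C:6]1(C)C>>CCO[C:7](/[CH:2]=[CH:5]\[CH:8]=[S:3])=[C:6](C)C`

Read from left to right, both reactions drawn here are of one class: each is a six-electron ring opening of a 2H-thiopyran, in which the bond from sulfur to the saturated ring carbon breaks, to an open-chain thiocarbonyl compound with a cis middle double bond.

What stays the same in both reactions is the ring and the place where it opens. Each starting molecule is a six-membered ring of one sulfur and five carbons. Sulfur S3 is joined to C8 and to C6, the saturated ring carbon, which carries two methyl groups. From C6 the ring runs through C7, C2 and C5 back to C8, with double bonds at C7-C2 and C5-C8. In each reaction one bond breaks, S3-C6, and no new bond forms. The double bonds shift along the opened chain: C7-C2 and C5-C8 drop to single bonds, while C6-C7, C2-C5 and S3-C8 each rise to a double bond.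

The hydrogen member has a hydrogen on C7. The ethoxy member has an ethoxy group there, joined through its oxygen, and this is the one group changed. C7 is neither end of the breaking bond; it stands next to C6, the carbon that loses its bond to S3. The products are open chains with the thiocarbonyl group at one end, on C8 and S3, and the two methyl groups on C6 at the other. In the ethoxy member's product the ethoxy group stays on C7.

A gap is called only where it is larger than 1.0 kcal/mol; either member's barrier starts from the reactant at its lowest located minimum; both kinds of energy rest on the geometries computed at B3LYP-D3(BJ)/def2-SVP, and the harmonic frequencies are computed there too; the level and the medium stay the same throughout: B3LYP-D3(BJ)/def2-SVP, in the gas phase; a zero-point-corrected energy holds the electronic energy and the zero-point energy of the harmonic vibrations.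

In electronic energy one finds a barrier of 22.6 kcal/mol for the hydrogen member and of 27.1 kcal/mol for the ethoxy member; the gap is 4.5 kcal/mol, and the lower barrier is the hydrogen member's.

For the hydrogen member the barrier in the zero-point-corrected energy is 21.3 kcal/mol, for the ethoxy member it is 25.5 kcal/mol: the two lie 4.2 kcal/mol apart, and the hydrogen member has the lower barrier.

The hydrogen member's barrier moves by -1.3 kcal/mol from electronic energy to the zero-point-corrected energy, the ethoxy member's by -1.6 kcal/mol; with its sign, as the ethoxy member's barrier less the hydrogen member's, the gap reads +4.5 kcal/mol and then +4.2 kcal/mol: a move of 0.3 kcal/mol.

For the 263 pairs counted in this class, which 242 reactions make up, a single barrier moves by a median of 1.3 kcal/mol, the gap of a pair by a median of 0.1 kcal/mol, signs left aside; eight of ten gaps stay within 0.2 kcal/mol; among the 160 pairs with a called gap in electronic energy the order is the same in the zero-point-corrected energy for 158, the other way round for none and too close to call for 2; this pair is among those counted.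

Where a further pair of the class comes in, what the gap is in electronic energy serves as the estimate in the zero-point-corrected energy, and eight of ten stay within 0.2 kcal/mol of that; the barriers themselves move at least twice as far: 1.3 kcal/mol in the median against 0.1 kcal/mol; how true the harmonic treatment is lies outside these numbers.

The gap of this pair moves by 0.3 kcal/mol, which lies beyond the 0.2 kcal/mol that covers eight cases of ten; the hydrogen member has the lower barrier in electronic energy and in the zero-point-corrected energy alike: the order holds.

How often such an estimate holds was counted on some computed cases of the class; for further cases it may hold less often.

Outside that comparison, on the same geometries, the more reliable ωB97M-V/def2-TZVP gives electronic barriers of 30.9 kcal/mol for the hydrogen member and 36.2 kcal/mol for the ethoxy member.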